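In `CC/[CH:7]=[CH:6]/[CH:4]=[CH2:9].c1coc(C[CH:8]=[O:1])c1>>CC[C@H:7]1[CH:6]=[CH:4][CH2:9][O:1][C@H:8]1Cc1ccco1`, the diene end C7 carries an ethyl group, while the other end, C9, is a bare methylene. The aldehyde carbon C8 carries a furylmethyl group and one hydrogen, and O1 carries nothing. C7-C8 is a new bond, and so is C9-O1. C8-O1, C7-C6 and C4-C9 each drop to a single bond, and C6-C4 rises to a double bond. The product is a six-membered ring holding O1, with the ethyl and furylmethyl groups on the neighbouring carbons C7 and C8.

The step drawn here, read from left to right, is a hetero-Diels-Alder reaction of a diene with a heterodienophile.

The forecaster reasoned that an aldehyde with only a furylmethyl group would be a weak partner. The forecaster assumed that no acid or metal would help the carbonyl. The forecaster argued that bonding C8 to the ethyl-bearing C7 would be the less favourable orientation. Together these points should make for a hard climb. The forecaster reasoned that the step would trade two pi bonds for two sigma bonds. The forecaster expected the loss of the strong carbonyl pi bond to be only partly repaid by the new carbon-oxygen single bond, so the step should release less energy than an all-carbon cycloaddition.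

Now for the numbers. Here the level is ωB97M-V/def2-TZVP//B3LYP-D3(BJ)/def2-SVP in the gas phase, energies are told in electronic energy and a barrier is measured from the separated molecules, save where something else is named. The endo saddle point, with its ring of six reacting atoms, has a 23.6 kcal/mol barrier above the separated molecules, in electronic energy at ωB97M-V/def2-TZVP//B3LYP-D3(BJ)/def2-SVP in the gas phase. The blind forecast of 32.0 kcal/mol for the barrier in electronic energy above the separated molecules at ωB97M-V/def2-TZVP//B3LYP-D3(BJ)/def2-SVP in the gas phase lies 8.4 kcal/mol over the calculated value.

Next, keep the structures and change the method. One set of structures, the saddle point and the minima on both sides as optimised at B3LYP-D3(BJ)/def2-SVP, gives a barrier in electronic energy above the separated molecules in the gas phase of 19.0 kcal/mol at B3LYP-D3(BJ)/def2-SVP, 28.5 kcal/mol at B3LYP/6-31G(d), 19.4 kcal/mol at PBE0-D3(BJ)/def2-TZVP and 23.6 kcal/mol at ωB97M-V/def2-TZVP. Taking the method that made the geometries as the reference, from B3LYP-D3(BJ)/def2-SVP to B3LYP/6-31G(d)//B3LYP-D3(BJ)/def2-SVP the barrier, counted from the separated molecules, rises by 9.5 kcal/mol; both barriers are in electronic energy in the gas phase. From B3LYP-D3(BJ)/def2-SVP to PBE0-D3(BJ)/def2-TZVP//B3LYP-D3(BJ)/def2-SVP the barrier, counted from the separated molecules, moves by 0.4 kcal/mol: the two values count as about the same; both barriers are in electronic energy in the gas phase.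

Last comes the medium. Going from the gas phase to a conductor-like polarizable continuum model of acetonitrile at B3LYP-D3(BJ)/def2-SVP, in electronic energy, raises the barrier, counted from the separated molecules, by 1.8 kcal/mol, and going from the gas phase to the SMD (solvation model based on density) continuum model of acetonitrile at B3LYP-D3(BJ)/def2-SVP, in electronic energy, raises the barrier, counted from the separated molecules, by 2.2 kcal/mol. For the other solvent, going from the gas phase to a conductor-like polarizable continuum model of toluene at B3LYP-D3(BJ)/def2-SVP, in electronic energy, moves the barrier, counted from the separated molecules, by 0.9 kcal/mol: the two values count as about the same, and going from the gas phase to the SMD (solvation model based on density) continuum model of toluene at B3LYP-D3(BJ)/def2-SVP, in electronic energy, raises the barrier, counted from the separated molecules, by 1.6 kcal/mol.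

That leaves the question of where the step leads. The step shows a reaction energy of -19.5 kcal/mol between the minima at the two ends of the path, in electronic energy at B3LYP-D3(BJ)/def2-SVP in the gas phase. It has a reaction energy of -21.6 kcal/mol between the minima at the two ends of the path, in electronic energy at ωB97M-V/def2-TZVP//B3LYP-D3(BJ)/def2-SVP in the gas phase. It also has a reaction energy of -27.5 kcal/mol between the separate, relaxed molecules of the two sides, in electronic energy at ωB97M-V/def2-TZVP//B3LYP-D3(BJ)/def2-SVP in the gas phase. As to the energy released, the blind forecast of -19.0 kcal/mol for the reaction energy in electronic energy between the separate, relaxed molecules of the two sides at ωB97M-V/def2-TZVP//B3LYP-D3(BJ)/def2-SVP in the gas phase lies 8.5 kcal/mol over the calculated value.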